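`[H]/N=C1/[N:2]([CH:7]=[O:6])[CH2:9]1`

A formyl group sits on the ring nitrogen N2 of a three-membered ring, and the methylene carbon C9 is the neighbour of N2 in that ring: `[H]/N=C1/[N:2]([CH:7]=[O:6])[CH2:9]1>>[H]/N=C1/[N:2]=[CH:7][O:6][CH2:9]1`. A carbon-oxygen bond forms, a carbon-nitrogen bond breaks, a carbon-nitrogen single bond becomes a double bond and a carbon-oxygen double bond becomes a single bond: this pattern the step shares with the other members of its class, steps that start from one molecule, all from two public data sets, all recomputed alike. The class takes in which changing bonds share an atom and leaves out all else in a structure; in size the members go up to 10 non-hydrogen atoms.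

What is the starting molecule? It is one neutral molecule built on a three-membered ring of N2, C9 and one further carbon. That further carbon carries a double bond to an imine nitrogen, and the imine nitrogen bears one hydrogen. N2 is bonded to C9, to that ring carbon and to C7 of the formyl group. C7 bears one hydrogen and a double bond to O6.

Which bonds change, and between which atoms? C9, which bears two hydrogens, is the carbon that changes partner. C9-N2 breaks, and C9-O6 forms. C7-O6 drops to a single bond, and C7-N2 rises to a double bond. At the saddle point C9, O6, C7 and N2 form a ring of four atoms.

What is new in the product? It holds a five-membered ring in place of the three-membered one, with C7 and O6 as new ring members between N2 and C9.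

Both barriers are electronic energies in the gas phase, counted from the minimum at the reactant end of the path, on geometries from B3LYP-D3(BJ)/def2-SVP. Between M06-2X/def2-TZVP and ωB97M-V/def2-TZVP this step's barrier moves by -4.6 kcal/mol: from 46.5 kcal/mol to 41.9 kcal/mol. That move has a median of -2.3 kcal/mol in its class (122 steps computed alike) and runs from -3.6 kcal/mol to -1.6 kcal/mol in eight of ten: this step lies under the lower end of that span. Take the barrier at M06-2X/def2-TZVP of a next step computed alike and add the median of its class; the barrier at ωB97M-V/def2-TZVP should lie within 1.3 kcal/mol of that: the sum lay that near in eight of ten or more of the steps counted. With nothing added this step's barrier at M06-2X/def2-TZVP lies 4.6 kcal/mol from the one at ωB97M-V/def2-TZVP; the class's median brings it to 44.2 kcal/mol, which is 2.3 kcal/mol off: outside the allowance. This step belongs to the 122 steps counted.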